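Which bonds form and which break when each of two molecules rearranges on its own? `C[C@H:1]1C[N:8]=[CH:9]O1>>C[C:1]1=[O+][CH-:9][NH:8]C1` is the first reaction. Its reactant is a neutral ring of five atoms that holds one oxygen and one nitrogen. Going round this ring from C1, the members are a methylene carbon, the nitrogen N8, the carbon C9 and the oxygen, which closes back to C1. C1 is a stereocentre that bears a methyl group and the hydrogen H1. N8 and C9 are joined by a double bond, and C9, which carries one hydrogen, stands between the nitrogen and the oxygen. One bond forms and one breaks. C1-H1 breaks and N8-H1 forms: the hydrogen leaves carbon and ends on nitrogen. The two atoms between which H1 travels are separated in the ring by the methylene carbon. N8-C9 drops to a single bond. In the product `C[C:1]1=[O+][CH-:9][NH:8]C1` the nitrogen N8 bears the former H1 and has single bonds to both of its ring neighbours. C9 is drawn with a negative charge and keeps its one hydrogen. The oxygen is drawn with a positive charge and with a double bond to C1, which carries the methyl group and is drawn without a stereo mark. The ring still counts five atoms, and the methyl group and the methylene carbon are untouched.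

`[H]/N=C\[CH:4]=[CH:6]\[N:10](C)/C(C)=N/[H]>>[H]/N=C\[C@H:4]1[CH-:6][N@@+:10]1(C)/C(C)=N/[H]` is the second reaction. Its reactant is a neutral open chain with three nitrogen atoms. At one end stands an imine group, a carbon-nitrogen double bond whose nitrogen bears a hydrogen, and the carbon of this group is bonded to C4. C4 and C6 are joined by a double bond, and each carries one hydrogen. C6 is bonded to the nitrogen N10. N10 carries a methyl group and an amidine carbon, and that carbon bears a methyl group of its own and a further imine nitrogen with a hydrogen. One bond forms and none breaks. N10-C4 forms, and C6-C4 drops to a single bond. The product holds a ring of three atoms, two carbons and one nitrogen. One side of this ring is the nitrogen-carbon single bond that the reactant already has. In the product `[H]/N=C\[C@H:4]1[CH-:6][N@@+:10]1(C)/C(C)=N/[H]` the nitrogen N10 has four bonds and a positive charge, while C6 is drawn with a negative charge and one hydrogen. C4 keeps its hydrogen and the imine group, and C4 and N10 are both drawn as stereocentres. Both imine groups and both methyl groups pass through unchanged.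

Read side by side, the drawings show several common traits. Each reaction turns a neutral molecule into a product drawn with one positive and one negative formal charge. In each product the negative charge sits on a carbon with one hydrogen, next to a nitrogen, and in each a nitrogen receives the new bond. The drawings also differ in many places. One reactant is cyclic and stays so, the other is a chain that closes a ring. The positive charge lies on oxygen in one product and on nitrogen in the other. A stereocentre disappears in one case, and two appear in the other. Sorted by the atoms at the ends of the changing bonds, one or more of the bonds that form or break in the first reaction end at a hydrogen atom, in the second reaction none does; both start from one molecule and end as one.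

How high is each barrier, and how does it change from one kind of energy to the next? All barriers here stand at ωB97M-V/def2-TZVP on geometries from B3LYP-D3(BJ)/def2-SVP in the gas phase; each barrier is counted from the minimum at the reactant end of the path. Temperature 298.15 K; zero-point and thermal terms from the frequencies at B3LYP-D3(BJ)/def2-SVP. The barrier of the first reaction, kind by kind, in kcal/mol: 83.8 (electronic energy), 79.7 (with zero-point energy), 79.6 (enthalpy), 80.2 (free energy, harmonic, 1 atm), 79.9 (free energy, low modes after Grimme, 1 M). The second reaction's barrier in kcal/mol: electronic energy 88.1; with zero-point energy 85.5; enthalpy 85.5; free energy (harmonic, 1 atm) 84.9; free energy (low modes after Grimme, 1 M) 85.5. What does zero-point energy do to each barrier? In the calculation, zero-point energy shifts the first reaction's barrier by -4.1 kcal/mol and the second reaction's by -2.6 kcal/mol; 1.5 kcal/mol lies between the two steps, and the lower one is the first reaction's. The next step to ask about leads from enthalpy to free energy. By the computed frequencies, from enthalpy to free energy (harmonic, 1 atm) the first reaction's barrier shifts by +0.6 kcal/mol and the second reaction's by -0.6 kcal/mol; 1.2 kcal/mol lies between the two steps, and the higher one is the first reaction's. Where do the two zero-point steps stand among other computed reactions of their own kind? -4.1 kcal/mol is the first reaction's zero-point step; the 2,900 computed reactions from one molecule with a hydrogen among the atoms whose bonds form or break have a median of -3.7 kcal/mol, with the first tenth at -5.5 kcal/mol and the last at -2.6 kcal/mol: it lies between the two tenths. Likewise, the second reaction's zero-point step, -2.6 kcal/mol, lies between the first and the last tenth of the 4,051 computed reactions from one molecule with no hydrogen among the atoms whose bonds form or break: median -1.8 kcal/mol, first and last tenth -3.3 kcal/mol and -0.8 kcal/mol. What does the change of standard state do on the way to the final kind of free energy? A move of the standard state from 1 atm to 1 M changes neither free-energy barrier: one species goes in and one saddle point comes out in each reaction. The second reaction's barrier is the higher in both: by 4.3 kcal/mol in electronic energy and by 5.6 kcal/mol in free energy (low modes after Grimme, 1 M), a gap wider by 1.3 kcal/mol. For the present pair, the zero-point step is the lower where a hydrogen is among the atoms whose bonds form or break, as in 81 of 100 pairs of this kind.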